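`C[c:8]1[n:11][cH:1][cH:3][n:2][n:6]1.C[C:5](C)=[CH2:7]>>C[C@:8]12[N:11]=[CH:1][C@H:3]([N:2]=[N:6]1)[CH2:7][C:5]2(C)C`

`C[c:8]1[n:11][cH:1][cH:3][n:2][n:6]1.CCO[C:5](C)=[CH2:7]>>CCO[C@@:5]1(C)[C@:8]2(C)[N:11]=[CH:1][C@@H:3]([N:2]=[N:6]2)[CH2:7]1`

Taken from left to right as drawn, each of the two reactions is a Diels-Alder reaction of an azine with an alkene or allene.

Both reactions have the same azine on the left-hand side, a six-membered ring with three nitrogen atoms and one methyl group. The ring is C8, N11, C1, C3, N2, N6 in sequence, and the methyl group stands on C8. Beside the azine stands an alkene with the double bond C5-C7, in which C7 is a methylene end. On the right-hand side of each reaction stands one bicyclic product, with C8 and C3 as bridgeheads and three bridges of two atoms each: N11 and C1, N6 and N2, C5 and C7. The new bonds, the same in both members, are C8-C5 and C3-C7. C5-C7 drops to a single bond, and so do C8-N6, C8-N11, N2-C3 and C1-C3 of the azine ring. N6-N2 and N11-C1 each rise to a double bond. In the methyl member, C5 carries two methyl groups; in the ethoxy member, it carries one methyl group and one ethoxy group, joined through its oxygen. The changed group thus sits directly on an atom whose bonds change: on the left-hand side on the alkene carbon C5, on the right-hand side on C5 as an end of the new bond C8-C5.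

Right-hand side less left-hand side, taken between the separate, relaxed molecules of the two sides: that is either member's reaction energy; which member has the lower, that is the more negative, reaction energy is said only for differences above 1.0 kcal/mol; the structures of reactants and products were optimised once, at B3LYP-D3(BJ)/def2-SVP, and their harmonic frequencies come from that level too; only the kind of energy changes; level and medium stay B3LYP-D3(BJ)/def2-SVP and the gas phase; the zero-point-corrected energy of a molecule is its electronic energy together with what its harmonic vibrations hold at absolute zero.

For the reaction energy in electronic energy the calculation returns -11.2 kcal/mol for the methyl member and -6.5 kcal/mol for the ethoxy member: the methyl member is lower in reaction energy by 4.7 kcal/mol.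

Taken in the zero-point-corrected energy, the reaction energy is -6.6 kcal/mol in the methyl member's case and -2.7 kcal/mol in the ethoxy member's; the methyl member's reaction energy is the lower of the two, by 3.9 kcal/mol.

On paper, the ethoxy member's reaction forwards and the methyl member's backwards add up to an exchange, whose energy is the ethoxy member's reaction energy less the methyl member's.

The methyl member's reaction energy shifts by +4.6 kcal/mol between electronic energy and the zero-point-corrected energy; the ethoxy member's shifts by +3.8 kcal/mol; that takes the difference from +4.7 kcal/mol to +3.9 kcal/mol: a change of 0.8 kcal/mol.

For 319 counted pairs from 277 reactions of the class, the median shift of a reaction energy is 4.3 kcal/mol in size, the median change of a difference 0.3 kcal/mol; eight in ten differences change by 0.6 kcal/mol or less; of 233 pairs with a lower member in electronic energy, that member is still the lower in the zero-point-corrected energy in 214, the other one in none, and the call is too close in 19; this pair is one of the pairs counted for the class.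

For one more pair from the class, the difference in electronic energy serves as the estimate in the zero-point-corrected energy, to within 0.6 kcal/mol eight times out of ten; the lower member stays the lower in 214 of 233 pairs that can be ranked; single reaction energies are shifted at least twice as much, 4.3 kcal/mol against 0.3 kcal/mol in the median; the accuracy of the harmonic treatment is not what these counts test.

Held against that rule, this pair's difference changes by 0.8 kcal/mol, outside the rule's 0.6 kcal/mol; in electronic energy as in the zero-point-corrected energy, the lower reaction energy belongs to the methyl member.

How often such an estimate holds was counted on some computed cases of the class; for further cases it may hold less often.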